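How high is the barrier for `Fc1c(F)c(F)c([C:1]#[N+:3][S-:5])c(F)c1F.CS[CH:7]=[CH2:8]>>CS[C@@H:7]1[C:1](c2c(F)c(F)c(F)c(F)c2F)=[N:3][S:5][CH2:8]1`, and what does its transition state look like?

The forecaster reasoned that the pentafluorophenyl group should make the dipole strongly electron-poor. It reasoned that the methylthio group should make the alkene electron-rich.

Before we follow that thought further, let us read the drawing together. As drawn, from left to right, this step is a 1,3-dipolar cycloaddition of a nitrile sulfide to an alkene. Partner A is `Fc1c(F)c(F)c([C:1]#[N+:3][S-:5])c(F)c1F`, which bears C1, N3 and S5, and partner B is `[CH2:8]=[CH:7]SC`, which bears C7 and C8. In partner A, C1 carries the pentafluorophenyl group, N3 carries a formal positive charge and S5 a formal negative charge. In partner B, C7 carries the methylthio group and C8 is the terminal carbon. Two bonds form, C1-C7 and S5-C8. C1-N3 drops to a double bond, and C7-C8 drops to a single bond. The product holds a five-membered ring.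

Now back to the forecast. The forecaster reasoned that electrons should flow from partner B into partner A. It expected the largest donor density on C8, and it expected S5-C8 to be the more advanced bond. Positive character should build on C7 beside the sulfur of the methylthio group. The forecaster reasoned that a carbon-sulfur single bond should be intrinsically much longer than a carbon-carbon one. The lagging C1-C7 distance should then come out comparable to the S5-C8 distance or slightly above it. The forecaster judged the polarity of the pair to be matched, and it expected a low barrier from the complex. It expected a strongly exothermic ring closure to place the transition state early.

Now let us turn to the calculation. How do the frontier orbitals of the two partners line up? Partner B offers the HOMO of partner B at -5.9 eV at B3LYP-D3(BJ)/def2-SVP, and partner A offers the LUMO of partner A at -2.6 eV at B3LYP-D3(BJ)/def2-SVP. On the two possible pairings, the gap from the HOMO of partner A to the LUMO of partner B at B3LYP-D3(BJ)/def2-SVP, 6.6 eV, is larger than the gap from the HOMO of partner B to the LUMO of partner A at B3LYP-D3(BJ)/def2-SVP, 3.3 eV.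

For the energies, barriers are counted from the complex of the two partners; unless something else is named they are given in electronic energy with zero-point energy, in the gas phase, at ωB97M-V/def2-TZVP//B3LYP-D3(BJ)/def2-SVP. Begin with the price of deforming the two partners. At the saddle point, the electronic distortion energy of partner A at B3LYP-D3(BJ)/def2-SVP in the gas phase, 17.4 kcal/mol, is larger than that of partner B, 7.8 kcal/mol. Against this stands an electronic interaction energy of -21.0 kcal/mol between the two distorted partners at the transition state at B3LYP-D3(BJ)/def2-SVP in the gas phase. One way of counting gives a barrier of 4.3 kcal/mol in electronic energy above the separated molecules at B3LYP-D3(BJ)/def2-SVP in the gas phase. For the question you asked, the calculation gives a barrier of 16.8 kcal/mol in electronic energy with zero-point energy above the complex of the two partners at ωB97M-V/def2-TZVP//B3LYP-D3(BJ)/def2-SVP in the gas phase. The blind forecast of 9.0 kcal/mol for the barrier in electronic energy with zero-point energy above the complex of the two partners at ωB97M-V/def2-TZVP//B3LYP-D3(BJ)/def2-SVP in the gas phase was 7.8 kcal/mol too low.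

Next, let us follow the path itself. The path runs in one stage. Between its two ends comes a -42.4 kcal/mol reaction energy in electronic energy with zero-point energy between the minima at the two ends of the path at ωB97M-V/def2-TZVP//B3LYP-D3(BJ)/def2-SVP in the gas phase.

Now look at the geometry of the saddle point. The optimised structure has C1-C7 at 2.24 Å at the transition state. The forecast of 2.40 Å for C1-C7 was 0.16 Å too long. The second new bond appears with S5-C8 at 2.66 Å. The forecast of 2.35 Å for S5-C8 was 0.31 Å too short. For comparison, the ring in the finished molecule has C1-C7 at 1.52 Å at the product end of the path and S5-C8 at 1.85 Å.

Lengths of two different kinds of bond are hard to set side by side, and so we also use bond orders. For these, by bond order is meant the Wiberg bond order in the IAO basis, by charge the IAO charge, at B3LYP-D3(BJ)/def2-SVP. The bond order of C1-C7 at the transition state, 0.28, and that of S5-C8, 0.30, are about the same. C1-C7 stands at 29% of its change in bond order at the transition state, and S5-C8 stands at 31% of its change in bond order. The two forming bonds have made 30% of their change in bond order on average, with a synchronicity of 0.97 at the transition state. Beside them stand a bond order of 2.11 for C1-N3 at the transition state and a bond order of 1.60 for C7-C8. The blind forecast that the transition state would be early holds: the saddle point is early.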